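The phenoxy member is drawn as `Cl[B:3](Cl)[CH2:9]/[CH:8]=[CH:6]/Oc1ccccc1>>Cl[B:3](Cl)[C@@H:6](Oc1ccccc1)[CH:8]=[CH2:9]`, and the trimethylsilyl member as `C[Si](C)(C)/[CH:6]=[CH:8]/[CH2:9][B:3](Cl)Cl>>C[Si](C)(C)[C@H:6]([CH:8]=[CH2:9])[B:3](Cl)Cl`.

The pair shown is made of two reactions of a single class: each time, from left to right as drawn, a 1,3-borotropic shift of an allylboron compound.

Both reactions share one frame: a boron atom, B3, carrying two chlorine atoms, and a chain of three carbon atoms, C9, C8 and C6. On the left-hand side of each reaction, B3 is bonded to C9, a methylene carbon, and C8 and C6 are joined by a double bond. On the right-hand side, B3 is bonded to C6, and C9 is the methylene end of a terminal vinyl unit. The right-hand side has the new bond B3-C6, and B3-C9 is lost. C8-C6 drops to a single bond, and C9-C8 rises to a double bond. The phenoxy member and the trimethylsilyl member differ in one group, the one on C6. In the phenoxy member it is a phenyl ring joined to C6 through an oxygen atom; in the trimethylsilyl member it is a silicon atom with three methyl groups, bonded directly to C6. On each side of both reactions the group sits on C6, an atom whose bonds change: on the left-hand side an alkene carbon, on the right-hand side the carbon that holds B3.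

One definition serves both members: right-hand side less left-hand side, taken between the reactant and the product, each at its lowest located minimum; the four reaction energies are electronic energies, computed for the gas phase; the four numbers rest on the structures optimised at B3LYP-D3(BJ)/def2-SVP; a difference of 1.0 kcal/mol or less is too close to call; above that, the lower reaction energy is the more negative or less positive one.

At B3LYP-D3(BJ)/def2-SVP, 5.8 kcal/mol is computed as the reaction energy of the phenoxy member, -5.6 kcal/mol as that of the trimethylsilyl member; the two differ by 11.4 kcal/mol, with the trimethylsilyl member the lower.

The phenoxy member has a reaction energy of 4.9 kcal/mol at ωB97M-V/def2-TZVP, the trimethylsilyl member one of -4.9 kcal/mol; the difference comes to 9.8 kcal/mol, and the lower value belongs to the trimethylsilyl member.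

The difference, the trimethylsilyl member's reaction energy less the phenoxy member's, is itself a reaction energy: that of a formal exchange, the trimethylsilyl member's reaction run forwards and the phenoxy member's run backwards.

On going from B3LYP-D3(BJ)/def2-SVP to ωB97M-V/def2-TZVP the reaction energy of the phenoxy member shifts by -0.9 kcal/mol, the one of the trimethylsilyl member by +0.7 kcal/mol; the difference reads -11.4 kcal/mol at B3LYP-D3(BJ)/def2-SVP and -9.8 kcal/mol at ωB97M-V/def2-TZVP and so changes by 1.6 kcal/mol.

From 95 reactions of this class 130 pairs were formed and counted: a reaction energy shifts by 0.8 kcal/mol in the median, a difference by 1.4 kcal/mol (sizes only); eight in ten differences change by 2.2 kcal/mol at most; of 105 pairs with a lower member at B3LYP-D3(BJ)/def2-SVP, that member is still the lower at ωB97M-V/def2-TZVP in 97, the other one in none, and the call is too close in 8; the pairs counted for the class include this pair.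

If a further pair from the class is to be judged, estimate the difference at ωB97M-V/def2-TZVP by the one at B3LYP-D3(BJ)/def2-SVP; eight times out of ten the two lie within 2.2 kcal/mol; in 97 of the 105 ranked pairs the lower member stays the same; in this class one reaction energy alone shifts no more than a difference changes: 0.8 kcal/mol against 1.4 kcal/mol in the median; the 2.2 kcal/mol reflects how the differences scatter, not how accurate either level is.

This pair's own difference changes by 1.6 kcal/mol between the two settings, within the rule's 2.2 kcal/mol; and the trimethylsilyl member keeps the lower reaction energy from B3LYP-D3(BJ)/def2-SVP to ωB97M-V/def2-TZVP.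

How often such an estimate holds was counted on some computed cases of the class; for further cases it may hold less often.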